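In `FC(F)(F)[C:9]#[CH:1].c1ccc2c(c1)O[B:6]([Br:8])O2>>FC(F)(F)/[C:9](=[CH:1]/[Br:8])[B:6]1Oc2ccccc2O1`, C9-B6 and C1-Br8 have to be made and B6-Br8 has to be broken. As drawn, from left to right, this step is a haloboration of an alkyne, boron and the halogen adding to one side over four centres. On the left, C9 and C1 are joined by a triple bond; C9 bears the trifluoromethyl group and C1 its hydrogen. B6 belongs to a five-membered ring with two oxygen atoms and two carbons of the benzene ring, and it carries Br8. On the right, C9-C1 is drawn as a double bond, B6 stands on C9 with its five-membered ring intact, and Br8 stands on C1. Two molecules enter and one leaves. The saddle point that links the two sides and the minima on both sides were optimised at B3LYP-D3(BJ)/def2-SVP in gas phase; each further level in this discussion is a single point on those structures.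

Several things are open at this point. How high is the barrier at the level of the geometry? How far does that figure differ at each of the other levels? What becomes of the reaction energy from level to level? Unless the sentence names something else, read every energy as electronic energy at B3LYP-D3(BJ)/def2-SVP in the gas phase and every barrier as measured from the separated molecules.

What follows belongs to this one saddle point and these levels alone. The shifts come ahead of the barriers, taken one functional name after another and, within a name, one basis set after another. To begin, going from B3LYP-D3(BJ)/def2-SVP to B3LYP/6-31G(d)//B3LYP-D3(BJ)/def2-SVP, in electronic energy in the gas phase, raises the barrier, counted from the separated molecules, by 6.9 kcal/mol. Next in the sequence, going from B3LYP-D3(BJ)/def2-SVP to PBE0-D3(BJ)/def2-TZVP//B3LYP-D3(BJ)/def2-SVP, in electronic energy in the gas phase, raises the barrier, counted from the separated molecules, by 2.2 kcal/mol. The remaining two levels carry one functional name and two basis sets. With the first of them, going from B3LYP-D3(BJ)/def2-SVP to ωB97X-D/def2-SVP//B3LYP-D3(BJ)/def2-SVP, in electronic energy in the gas phase, raises the barrier, counted from the separated molecules, by 4.7 kcal/mol. With the second, going from B3LYP-D3(BJ)/def2-SVP to ωB97X-D/def2-TZVP//B3LYP-D3(BJ)/def2-SVP, in electronic energy in the gas phase, raises the barrier, counted from the separated molecules, by 9.2 kcal/mol.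

The barriers themselves now stand in that order, headed by the level of the geometry. In the calculation, one set of structures, the saddle point and the minima on both sides as optimised at B3LYP-D3(BJ)/def2-SVP, gives a barrier in electronic energy above the separated molecules in the gas phase of 22.7 kcal/mol at B3LYP-D3(BJ)/def2-SVP, 29.6 kcal/mol at B3LYP/6-31G(d), 24.9 kcal/mol at PBE0-D3(BJ)/def2-TZVP, 27.4 kcal/mol at ωB97X-D/def2-SVP and 31.9 kcal/mol at ωB97X-D/def2-TZVP.

Now the reaction energies, taken in the same order of levels, with the geometry's own level at the head. For the step as drawn, the calculation finds a reaction energy that comes to -32.5 kcal/mol in electronic energy between the separate, relaxed molecules of the two sides at B3LYP-D3(BJ)/def2-SVP in the gas phase. Next comes a reaction energy that comes to -28.2 kcal/mol in electronic energy between the separate, relaxed molecules of the two sides at B3LYP/6-31G(d)//B3LYP-D3(BJ)/def2-SVP in the gas phase. After that stands a reaction energy that comes to -32.1 kcal/mol in electronic energy between the separate, relaxed molecules of the two sides at PBE0-D3(BJ)/def2-TZVP//B3LYP-D3(BJ)/def2-SVP in the gas phase. The sequence continues with a reaction energy that comes to -32.1 kcal/mol in electronic energy between the separate, relaxed molecules of the two sides at ωB97X-D/def2-SVP//B3LYP-D3(BJ)/def2-SVP in the gas phase. It closes with a reaction energy that comes to -28.0 kcal/mol in electronic energy between the separate, relaxed molecules of the two sides at ωB97X-D/def2-TZVP//B3LYP-D3(BJ)/def2-SVP in the gas phase.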